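`c1ccc(O[C@H:9]([CH2:1][CH:7]=[CH2:8])[CH:3]=[CH2:5])cc1>>c1ccc(O/[CH:9]=[CH:3]/[CH2:5][CH2:8][CH:7]=[CH2:1])cc1`

`Fc1ccc([C@H:9]([CH2:1][CH:7]=[CH2:8])[CH:3]=[CH2:5])cc1>>Fc1ccc(/[CH:9]=[CH:3]/[CH2:5][CH2:8][CH:7]=[CH2:1])cc1`

Each of the two reactions drawn here, read from left to right, is a Cope rearrangement.

One group is all that separates the two drawings: the phenoxy member carries a phenoxy group on C9, joined through its oxygen, and the 4-fluorophenyl member carries a 4-fluorophenyl group on C9, joined through a ring carbon, with the fluorine on the ring carbon opposite. The rest of the two starting materials is identical. Each is a chain of six carbons, C5, C3, C9, C1, C7 and C8, with a double bond at each end, C3-C5 and C8-C7. In both reactions the new bond C8-C5 forms, joining the two ends of the chain, and C1-C9 breaks, in the middle of it. C3-C5 drops to a single bond and C8-C7 drops to a single bond; C9-C3 rises to a double bond and C7-C1 rises to a double bond. The changed group sits directly on a reacting atom: C9 is one end of the bond that breaks. The products are open chains with the six carbons in the order C1, C7, C8, C5, C3, C9: the C7-C1 double bond stands at one end and the C9-C3 double bond, drawn trans, at the other, with the phenoxy or the 4-fluorophenyl group still on C9.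

The barriers are given in electronic energy, in the gas phase; which barrier is the lower is said only for gaps over 1.0 kcal/mol; the energies at both levels rest on the geometries optimised at B3LYP-D3(BJ)/def2-SVP; the two barriers have the same kind of zero: the reactant at its lowest located minimum.

At B3LYP/def2-SVP one finds a barrier of 34.2 kcal/mol for the phenoxy member and of 30.4 kcal/mol for the 4-fluorophenyl member; the 4-fluorophenyl member's is the lower by 3.8 kcal/mol.

At B3LYP-D3(BJ)/def2-SVP, the phenoxy member has a barrier of 31.8 kcal/mol and the 4-fluorophenyl member one of 28.0 kcal/mol; the 4-fluorophenyl member's is the lower by 3.8 kcal/mol.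

Between B3LYP/def2-SVP and B3LYP-D3(BJ)/def2-SVP the two barriers move by -2.4 kcal/mol (the phenoxy member) and -2.4 kcal/mol (the 4-fluorophenyl member): taken as the 4-fluorophenyl member's barrier less the phenoxy member's, the gap is -3.8 kcal/mol before the change and after, the same to the tenth.

For the 254 pairs counted in this class, which 197 reactions make up, a barrier's move has a median size of 2.7 kcal/mol, a gap's move one of 0.5 kcal/mol, and eight of ten gaps move by no more than 0.9 kcal/mol; among the 156 pairs with a called gap at B3LYP/def2-SVP the order is the same at B3LYP-D3(BJ)/def2-SVP for 134, the other way round for 1 and too close to call for 21; the count takes in this pair too.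

When a further pair of the class is taken up, the estimate of the gap at B3LYP-D3(BJ)/def2-SVP is the gap at B3LYP/def2-SVP, to within 0.9 kcal/mol in eight cases of ten; a barrier by itself moves by 2.7 kcal/mol in the median, at least twice as far as a gap (0.5 kcal/mol); these numbers are on the change of level alone, not on how true either level is.

For this pair the gap's move is 0.0 kcal/mol: within the 0.9 kcal/mol that covers eight cases of ten; and the order stands: the lower barrier is the 4-fluorophenyl member's at B3LYP/def2-SVP and at B3LYP-D3(BJ)/def2-SVP.

How often such an estimate holds was counted on some computed cases of the class; for further cases it may hold less often.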